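`O=S(=O)(c1ccccc1)[N:8]=[N+:2]=[N-:5].C1[CH:1]=[CH:7]1`

I need two new bonds: N8-C1 and N5-C7. Those two are the whole job on the forming side. Here is the step as drawn: `O=S(=O)(c1ccccc1)[N:8]=[N+:2]=[N-:5].C1[CH:1]=[CH:7]1>>O=S(=O)(c1ccccc1)[N:8]1[N:2]=[N:5][C@H:7]2C[C@@H:1]12`.

I read the azide partner. N8 carries the sulfonyl group, and that sulfur holds two oxygens and a phenyl ring. N8 is joined to N2, and N2 is joined to N5, so the three nitrogens form a chain. N2 has the formal positive charge. N5 has the formal negative charge. In the second molecule, C1 and C7 are the two carbons of the double bond, and a methylene carbon closes the three-membered ring with them.

Now the product as drawn. N8 sits on C1. N5 sits on C7. C1-C7 drops to a single bond. N8-N2 drops to a single bond. N2 and N5 are drawn doubly bonded here, and the formal charges are gone. So a ring of five atoms closes: N8, N2, N5, C7, C1. The three-membered ring is still there, and it shares C1 and C7 with the new ring. The sulfonyl group stays on N8. That is my bookkeeping, and I am done with it.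

The step drawn here, read from left to right, is a 1,3-dipolar cycloaddition of an azide to an alkene.

Along the path the bonds change in one stage.

Now I walk the path, and I fix my terms for it. Unless the sentence names something else, read every energy as electronic energy at B3LYP-D3(BJ)/def2-SVP in the gas phase and every barrier as measured from the complex of the two partners. The bond orders are of Wiberg's kind, in the IAO basis and the charges are IAO charges.

I watch N8-C1 and N5-C7. What are their lengths on the climb, and what is the energy there? Once 24% of the stretch of the path in which the bonds change lies behind, the electronic energy at B3LYP-D3(BJ)/def2-SVP in the gas phase has come to 13.0 kcal/mol above the complex of the two partners; N8-C1 measures 2.31 Å (bond order 0.18), N5-C7 measures 2.34 Å (0.19).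

Next I go to the top of the path. Where does the transition state lie? The transition state is reached at 32% of the stretch of the path in which the bonds change.

How do I grade that place? Early or late is judged here by the bond orders: on average the two forming bonds have come 26% of their way at the transition state (early under 40%, late over 60%), which makes it early; the place on the way, in per cent of the stretch, is a second measure.

How high is the top? The calculation gives a barrier that comes to 13.5 kcal/mol above the complex of the two partners, in electronic energy at B3LYP-D3(BJ)/def2-SVP in the gas phase. Beside it stands a barrier that comes to 17.8 kcal/mol above the complex of the two partners, in electronic energy at ωB97M-V/def2-TZVP//B3LYP-D3(BJ)/def2-SVP in the gas phase.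

I commit to those two figures and move on. N8-C1 and N5-C7 are the bonds to check once more. What do they measure on the descent? Once 96% of the stretch of the path in which the bonds change lies behind, the electronic energy at B3LYP-D3(BJ)/def2-SVP in the gas phase has come to 33.4 kcal/mol below the complex of the two partners; N8-C1 measures 1.59 Å (bond order 0.91), N5-C7 measures 1.53 Å (0.97). At 96% of that stretch the path is not yet at its end: the energy there lies 13.7 kcal/mol above the minimum at the product end of the path. The whole step comes with a -47.1 kcal/mol reaction energy between the minima at the two ends of the path, in electronic energy at B3LYP-D3(BJ)/def2-SVP in the gas phase.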